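`C[Si](C)(C)[N:1]=[N+:8]=[N-:4].N#CC[CH:7]=[CH2:2]`

A trimethylsilyl group sits on N1 of the azide `C[Si](C)(C)[N:1]=[N+:8]=[N-:4]`, and a cyanomethyl group sits on C7 of the alkene `[CH2:2]=[CH:7]CC#N`; N4 is the terminal nitrogen of the azide and C2 the terminal methylene end of the alkene. With labels on the reacting atoms, the reaction reads `C[Si](C)(C)[N:1]=[N+:8]=[N-:4].N#CC[CH:7]=[CH2:2]>>C[Si](C)(C)[N:1]1[N:8]=[N:4][CH2:2][C@@H:7]1CC#N`. As drawn, from left to right, this step is a 1,3-dipolar cycloaddition of an azide to an alkene. Two bonds form, N1-C7 and N4-C2, and a five-membered ring closes in the product `C[Si](C)(C)[N:1]1[N:8]=[N:4][CH2:2][C@@H:7]1CC#N`. C7-C2 drops to a single bond, and N1-N8 drops to a single bond. From the structures one would expect only a weak inductive pull from the cyano group, with no conjugation to the double bond. The forecaster reasoned that this group could not narrow the frontier-orbital gap as a directly attached one would. The large silyl group on N1 was expected to press toward C7 and raise the barrier slightly. For the reaction energy, the forecaster reasoned that one carbon-carbon and one nitrogen-nitrogen pi bond would be exchanged for two new single bonds. It argued that the azide would give up its stabilisation, and it judged the silyl group to have little effect on the energy of reaction. It expected a clearly exothermic step but not a strongly exothermic one.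

To put numbers on the step, unless the sentence names something else, read every energy as electronic energy at ωB97M-V/def2-TZVP on geometries from B3LYP-D3(BJ)/def2-SVP in the gas phase and every barrier as measured from the separated molecules. The calculation assigns the step a barrier that comes to 20.7 kcal/mol above the separated molecules, in electronic energy at ωB97M-V/def2-TZVP//B3LYP-D3(BJ)/def2-SVP in the gas phase. On the barrier, the blind forecast of 23.0 kcal/mol for the barrier in electronic energy above the separated molecules at ωB97M-V/def2-TZVP//B3LYP-D3(BJ)/def2-SVP in the gas phase turned out 2.3 kcal/mol too high. The same saddle point can be quoted in other kinds of energy. Zero-point motion brings a barrier that comes to 22.0 kcal/mol above the separated molecules, in electronic energy with zero-point energy at ωB97M-V/def2-TZVP//B3LYP-D3(BJ)/def2-SVP in the gas phase. Enthalpy comes next, with a barrier that comes to 21.2 kcal/mol above the separated molecules, in enthalpy at ωB97M-V/def2-TZVP//B3LYP-D3(BJ)/def2-SVP in the gas phase. The quantity that enters a rate expression stands next in line. The next entry is a barrier that comes to 35.9 kcal/mol above the separated molecules, in free energy (harmonic, 1 atm) at ωB97M-V/def2-TZVP//B3LYP-D3(BJ)/def2-SVP in the gas phase. The treatment of the low modes then gives a barrier that comes to 36.1 kcal/mol above the separated molecules, in free energy (low modes after Grimme, 1 atm) at ωB97M-V/def2-TZVP//B3LYP-D3(BJ)/def2-SVP in the gas phase. The change of standard state gives a barrier that comes to 34.0 kcal/mol above the separated molecules, in free energy (harmonic, 1 M) at ωB97M-V/def2-TZVP//B3LYP-D3(BJ)/def2-SVP in the gas phase, and alongside it stands a barrier that comes to 34.2 kcal/mol above the separated molecules, in free energy (low modes after Grimme, 1 M) at ωB97M-V/def2-TZVP//B3LYP-D3(BJ)/def2-SVP in the gas phase.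

The path leads on to the ring. The step ends with a -19.9 kcal/mol reaction energy between the minima at the two ends of the path, in electronic energy at ωB97M-V/def2-TZVP//B3LYP-D3(BJ)/def2-SVP in the gas phase. The geometry method gives a -15.4 kcal/mol reaction energy between the minima at the two ends of the path, in electronic energy at B3LYP-D3(BJ)/def2-SVP in the gas phase. The step also has a -25.1 kcal/mol reaction energy between the separate, relaxed molecules of the two sides, in electronic energy at ωB97M-V/def2-TZVP//B3LYP-D3(BJ)/def2-SVP in the gas phase. The blind forecast of -22.0 kcal/mol for the reaction energy in electronic energy between the separate, relaxed molecules of the two sides at ωB97M-V/def2-TZVP//B3LYP-D3(BJ)/def2-SVP in the gas phase turned out 3.1 kcal/mol too high.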